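`CC(C)/[CH:3]=[S+:7]/[O-:1].C/[CH:4]=[CH:6]\OC(F)(F)F`

An isopropyl group sits on the carbon of the sulfine, C3, beside its one hydrogen, and a trifluoromethoxy group sits on the alkene carbon C6, across the double bond from C4, which bears a methyl group: `CC(C)/[CH:3]=[S+:7]/[O-:1].C/[CH:4]=[CH:6]\OC(F)(F)F>>CC(C)[C@@H:3]1[S:7][O:1][C@@H:4](C)[C@H:6]1OC(F)(F)F`. As drawn, from left to right, this step is a 1,3-dipolar cycloaddition of a sulfine (a thiocarbonyl oxide) to an alkene. This sulfine has two forms, and this step starts from the one with the larger group on carbon across from the oxygen; its barrier and reaction energy count from that form alone. The sulfine is a chain of three atoms, C3, S7 and O1, with a double bond from C3 to S7, a formal positive charge on S7 and a formal negative charge on O1. In the alkene, C4 and C6 each bear one hydrogen, and the methyl and trifluoromethoxy groups are drawn cis to each other. The ends of the chain are the atoms that meet the alkene: C3 pairs with C6, the carbon with the oxygen substituent, and O1 pairs with C4, the carbon with the methyl group. Two bonds form, C3-C6 and O1-C4. C3-S7 drops to a single bond, and C4-C6 drops to a single bond. At the saddle point the reacting atoms form a ring of five atoms, and the arrangement is exo, with the methyl group as reference. The product carries no formal charge, and S7 and O1 now stand side by side in a new ring. B3LYP-D3(BJ)/def2-SVP for energies, geometries and harmonic frequencies alike, ideal gases at 298.15 K and 1 atm each; in this class two molecules meet at the saddle point, and barriers count from the separated molecules. From electronic to Gibbs free energy a barrier adds three changes: zero-point energy, thermal enthalpy, and entropy times minus the temperature. The electronic barrier of this step, 9.0 kcal/mol, becomes 23.1 kcal/mol in free energy: the correction amounts to +14.1 kcal/mol. Two molecules become one unit at the saddle point, so free motion turns into vibration: the entropy term alone comes to +13.4 kcal/mol. In the 491 steps counted for this class the median correction is +14.9 kcal/mol, four in five from +14.0 kcal/mol to +15.8 kcal/mol; this step's correction lies inside that range. With only the electronic barrier of a further step in hand: add 14.9 kcal/mol, keep 0.9 kcal/mol as margin; at least four of five counted steps lay inside. Applied here the rule yields 23.9 kcal/mol, the calculation 23.1 kcal/mol; that leaves 0.8 kcal/mol, which is inside the margin. A basis as small as def2-SVP describes oxidised sulfur poorly. B3LYP-D3(BJ)/def2-SVP puts this step's electronic barrier too low: on the same geometries ωB97M-V/def2-TZVP gives 20.3 kcal/mol.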